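The bonds to be made and broken are read from the labelled reaction: `O=c1o[cH:6][cH:8][cH:5][c:1]1C(F)(F)F.CO[C:9]#[CH:2]>>CO[C:9]1=[CH:2][C@@:1]2(C(F)(F)F)C(=O)O[C@@H:6]1[CH:8]=[CH:5]2`. The step drawn here, read from left to right, is a Diels-Alder reaction of a 2-pyrone with an alkyne. C1-C2 and C6-C9 are the two new bonds, and the drawing shows no link between two atoms that is gone on the product side. The left side holds two molecules. The pyrone is a six-membered ring of one oxygen and five carbons. Its ring oxygen is bonded to C6 and to the carbonyl carbon, and that carbonyl carbon is bonded to C1. Written with localised double bonds, the ring has C1-C5 and C8-C6 as its double bonds. C1 carries a trifluoromethyl group, and C6 carries a hydrogen. The other reactant is methoxyacetylene, a terminal alkyne in which C9 bears the methoxy group and C2 bears a hydrogen. The right side is one bicyclic molecule with C1 and C6 as its bridgeheads. Three bridges join them: C2-C9, C5-C8, and the pair of carbonyl carbon and ring oxygen. C1-C5 and C8-C6 each drop to a single bond, and C5-C8 rises to a double bond. C2-C9, a triple bond in the alkyne, is a double bond in the product. C1 has four carbon neighbours: the trifluoromethyl carbon, the carbonyl carbon, C2 and C5. C6 has the ring oxygen, a hydrogen, C8 and C9 as its neighbours. A reaction energy is the difference between the separate, relaxed molecules of the two sides; the comparison is of electronic energies in the gas phase; both levels are run on one set of geometries, from B3LYP-D3(BJ)/def2-SVP. The reaction energy of this step is -47.8 kcal/mol at B3LYP-D3(BJ)/def2-SVP, -50.8 kcal/mol at ωB97M-V/def2-TZVP, a shift of -3.0 kcal/mol. Over 389 counted steps of this class, shifts run from -3.2 kcal/mol to -1.2 kcal/mol in eight cases of ten, with a median of -2.1 kcal/mol; this step, one of those counted, lies inside that span. For a further step of this class, take 2.1 kcal/mol off its reaction energy at B3LYP-D3(BJ)/def2-SVP to estimate the one at ωB97M-V/def2-TZVP; 1.1 kcal/mol is the margin (how far that span reaches from its median); the margin is on the shift between the two levels alone, not on how accurate either level is. For this step the rule yields -47.8 kcal/mol less 2.1 kcal/mol, that is -49.9 kcal/mol; at ωB97M-V/def2-TZVP the calculation gives -50.8 kcal/mol, a gap of 0.9 kcal/mol, inside the margin.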